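The forecaster saw the reaction as drawn and the bonds that change, and it saw no number from the calculation. The step as drawn is `O=[C:4]1[CH2:3]/[C:9](=C/Cc2ccccc2)[O:8]1>>O=[C:4]=[CH2:3].C(Cc1ccccc1)=[C:9]=[O:8]`. As drawn, from left to right, this step is a [2+2] cycloreversion of a 4-alkylidene beta-lactone to two ketenes.

The reactant `O=[C:4]1[CH2:3]/[C:9](=C/Cc2ccccc2)[O:8]1` holds a four-membered ring. Its ring atoms are the carbonyl carbon C4, the methylene carbon C3, the alkylidene carbon C9 and the ring oxygen O8. C9 carries an exocyclic double bond to a carbon that bears a benzyl group. Two ring bonds break, C3-C9 and C4-O8. Cutting the ring across in this way leaves two fragments of two ring atoms each: C3 with C4, and C9 with O8. The carbonyl oxygen stays on C4, and C3-C4 rises to a double bond in the ketene `[CH2:3]=[C:4]=O`. O8-C9 rises to a double bond in the second ketene `[O:8]=[C:9]=CCc1ccccc1`. The exocyclic double bond at C9 stays in that product as the carbon-carbon double bond of the cumulene. Each of the two former ring carbons C4 and C9 thus ends with double bonds to two neighbours.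

The forecaster reasoned that a stable ring opening into two reactive cumulenes would be uphill in enthalpy. It concluded that the transition state should be late, with both breaking bonds stretched. The forecaster judged that entropy would lower the free-energy barrier somewhat, but that the step should stay hard. The forecaster argued that C4-O8 should be the more completely broken bond, since it would be the last to form in the reverse direction. C3-C9 was thought to stay partly intact. The forecaster assumed that the length at the saddle point should be the greater for C4-O8.

The energetics come next, and they need a convention. Energies are given in free energy (harmonic, 1 M) at ωB97M-V/def2-TZVP//B3LYP-D3(BJ)/def2-SVP in the gas phase, unless something else is named, and a barrier is counted from the minimum at the reactant end of the path. The fragmentation comes with a reaction energy of 17.3 kcal/mol in free energy (harmonic, 1 M) between the minima at the two ends of the path at ωB97M-V/def2-TZVP//B3LYP-D3(BJ)/def2-SVP in the gas phase. Continuum solvent is a side question, counted in electronic energy. Going from the gas phase to the SMD (solvation model based on density) continuum model of toluene at B3LYP-D3(BJ)/def2-SVP, in electronic energy, lowers the barrier, counted from the reactant at its lowest located minimum, by 1.9 kcal/mol. Going from the gas phase to the SMD (solvation model based on density) continuum model of acetonitrile at B3LYP-D3(BJ)/def2-SVP, in electronic energy, lowers the barrier, counted from the reactant at its lowest located minimum, by 5.1 kcal/mol. The climb to the saddle point in the gas phase is the next question. The barrier in free energy (harmonic, 1 M) above the minimum at the reactant end of the path in the gas phase, always with the saddle point and the minima on both sides as optimised at B3LYP-D3(BJ)/def2-SVP, comes to 45.4 kcal/mol at B3LYP-D3(BJ)/def2-SVP, 46.0 kcal/mol at B3LYP-D3(BJ)/6-31G(d), 41.0 kcal/mol at B3LYP-D3(BJ)/def2-TZVP, 52.0 kcal/mol at M06-2X/6-31G(d) and 46.9 kcal/mol at ωB97M-V/def2-TZVP. The blind forecast of 49.0 kcal/mol for the barrier in free energy (harmonic, 1 M) above the minimum at the reactant end of the path at ωB97M-V/def2-TZVP//B3LYP-D3(BJ)/def2-SVP in the gas phase was 2.1 kcal/mol too high.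

The geometry of the saddle point is the next matter, and this structure has a single imaginary frequency of 304i cm-1. The ring of the reactant starts with a C3-C9 distance of 1.51 Å at the reactant end of the path and a C4-O8 distance of 1.39 Å. The carbon-carbon bond then shows a C3-C9 distance of 1.62 Å at the transition state. The forecast of 2.05 Å for C3-C9 was 0.43 Å too long. The carbon-oxygen bond shows a C4-O8 distance of 2.42 Å. The forecast of 2.35 Å for C4-O8 was 0.07 Å too short, which counts as a hit.

Lengths are one measure of a bond, and bond orders are a second. By bond order is meant the Wiberg bond order in the IAO basis, by charge the IAO charge, at B3LYP-D3(BJ)/def2-SVP. The bond order of C4-O8 at the transition state, 0.16, is smaller than that of C3-C9, 0.75. The ring bonds that stay stand at a C3-C4 bond order of 1.19 at the transition state and an O8-C9 bond order of 1.41.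

Charges can be read atom by atom along the same path. For the ring oxygen the calculation sets O8 with a charge of -0.34 e at the reactant end of the path beside O8 with a charge of -0.56 e at the transition state. For the carbonyl carbon, the pair is C4 with a charge of 0.53 e at the reactant end of the path and C4 with a charge of 0.55 e at the transition state. For the alkylidene carbon, the pair is C9 with a charge of 0.18 e at the reactant end of the path and C9 with a charge of 0.27 e at the transition state.

The motion over the saddle point is the next thing to look at. C4-O8 makes up 87% of the stretching of the two breaking bonds in the imaginary mode, and C3-C9 makes up 13% of the stretching of the two breaking bonds in the imaginary mode. Along the path the bonds change in one stage. Along the path C3-C9 lags behind C4-O8, and the saddle point has a synchronicity of 0.46 at the transition state.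

Where the saddle point stands on the path is the remaining question. C3-C9 has made 25% of its change in bond order at the transition state, and C4-O8 has made 84% of its change in bond order. On average the two breaking bonds stand at 55% of their change in bond order. The blind forecast that the transition state would be late does not hold: the saddle point is central.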